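Question: for the addition shown as `Cl[C:2]([CH:8]=[CH2:5])=[CH2:9].O=C1C=C(Br)C(=O)[CH:3]=[CH:6]1>>O=C1C=C(Br)C(=O)[C@H:3]2[CH2:9][C:2](Cl)=[CH:8][CH2:5][C@@H:6]12`, how high is the barrier, how long are the forming bonds at the saddle point, and where along the path does that saddle point lie?

The forecaster could see the two drawn reactants, the drawn product, the list of bonds that change and the method to be used. It could see no energy, no optimised geometry and no bond order. To fix the names, partner A is `[CH2:5]=[CH:8][C:2](=[CH2:9])Cl`, which bears C2, C5, C8 and C9, and partner B is `O=C1[CH:6]=[CH:3]C(=O)C(Br)=C1`, which bears C3 and C6. The drawing of partner A has a chain of four carbons, C5, C8, C2 and C9, with the chlorine atom on C2. The drawing of partner B has a ring of six carbons with two carbonyl groups, a bromine atom on one ring double bond, and C3 and C6 joined by the other. In the product C5-C6 forms and C9-C3 forms, so a new ring of six carbons is closed onto the old one. In the same step C5-C8 drops to a single bond, C2-C9 drops to a single bond, C6-C3 drops to a single bond, and C8-C2 rises to a double bond.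

From these structures the forecaster reasoned that partner B should take up electrons readily, since each carbon of its reacting double bond is conjugated to a carbonyl group. It thought that the bromine atom would sharpen this a little by induction. The forecaster judged that the chlorine atom would donate weakly into the chain of partner A and enlarge the orbital lobe on C9. It therefore expected C9 to be the more nucleophilic end. The forecaster argued that C3 should be the slightly better electrophilic site, because it stands next to the carbonyl group flanked by the carbon that bears bromine, but this argument is mistaken, since that carbonyl group activates the far carbon, C6, rather than C3. From both arguments it expected C9-C3 to be the shorter of the two forming bonds at the saddle point and C5-C6 the longer, with a moderate difference between them. For the barrier the forecaster assumed that additions of this kind should be fairly easy, and it thought that the dispersion correction and the small basis set would both bring the computed value down. Finally, it reasoned that making two sigma bonds should release much energy, so that the saddle point would be reached while the forming bonds are still long.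

Now the calculation, beginning with the geometry. The reacting atoms form a ring of six atoms at the endo saddle point, which has a single imaginary frequency of 436i cm-1. The optimised structure there shows a C5-C6 distance of 2.25 Å at the transition state. On this bond, the forecast of 2.34 Å for C5-C6 was 0.09 Å too long, which counts as a hit. The other new contact is found with a C9-C3 distance of 2.24 Å. The forecast of 2.19 Å for C9-C3 was 0.05 Å too short, which counts as a hit. Set side by side, C5-C6 at the transition state, 2.25 Å, and C9-C3, 2.24 Å, are about the same.

The next question is how far the bonding has come at that point. A word on terms: by bond order is meant the Wiberg bond order in the IAO basis, by charge the IAO charge. In these terms C5-C6 stands at 33% of its change in bond order at the transition state, and C9-C3 stands at 35% of its change in bond order. Over the pair, the two forming bonds have made 34% of their change in bond order on average. Regarding the place of the saddle point on the path, the blind forecast that the transition state would be early holds: the saddle point is early.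

There remains the height of the barrier. As a convention, what follows is electronic energy with zero-point energy at B3LYP-D3(BJ)/def2-SVP in the gas phase wherever nothing else is named, with each barrier counted from the separated molecules. The product side lies at a -39.3 kcal/mol reaction energy in electronic energy with zero-point energy between the separate, relaxed molecules of the two sides at B3LYP-D3(BJ)/def2-SVP in the gas phase. The computed climb to the saddle point comes out as a barrier of 7.6 kcal/mol in electronic energy with zero-point energy above the separated molecules at B3LYP-D3(BJ)/def2-SVP in the gas phase. For the energy, the blind forecast of 11.0 kcal/mol for the barrier in electronic energy with zero-point energy above the separated molecules at B3LYP-D3(BJ)/def2-SVP in the gas phase was 3.4 kcal/mol too high. On the same geometries the more reliable ωB97M-V/def2-TZVP puts this step's barrier 7.2 kcal/mol higher than B3LYP-D3(BJ)/def2-SVP does.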